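`Clc1cccc(/[CH:5]=[CH:6]/[CH2:8][B:3]2OCCO2)c1`

B3-C5 has to form and B3-C8 has to break in the reaction `Clc1cccc(/[CH:5]=[CH:6]/[CH2:8][B:3]2OCCO2)c1>>Clc1cccc([C@@H:5]([CH:6]=[CH2:8])[B:3]2OCCO2)c1`. The step drawn here, read from left to right, is a 1,3-borotropic shift of an allylboron compound. The reactant is one neutral molecule, and the product is an isomer of it. A three-carbon chain, C5, C6 and C8, links an aromatic ring to a boron atom. C5 bears one hydrogen and a benzene ring, and the chlorine atom on that ring stands meta to the chain. C6 bears one hydrogen and is joined to C5 by a double bond, drawn with the benzene ring and C8 trans to each other. C8 is a methylene carbon, and it holds B3. The boron atom belongs to a five-membered ring in which it is flanked by two oxygen atoms, and an ethylene bridge links those oxygens. As drawn, the bonds within this ring and within the chlorinated benzene ring stay as they are, and so does the bond from the benzene ring to C5. Boron changes its carbon partner from C8 to C5. C6 keeps its hydrogen and stays bonded to both neighbours. In the same step, C6-C5 drops to a single bond and C8-C6 rises to a double bond. In the product, C5 is a stereocentre, drawn as a single enantiomer, and bears hydrogen, the chlorinated benzene ring, B3 and C6, while C8 is the methylene end of a terminal vinyl group. On geometries from B3LYP-D3(BJ)/def2-SVP throughout: electronic energies in the gas phase, with barriers from the reactant at its lowest located minimum. This step's barrier reads 41.9 kcal/mol at B3LYP-D3(BJ)/def2-SVP and 40.4 kcal/mol at ωB97M-V/def2-TZVP, a move by -1.5 kcal/mol. In its class, 49 steps computed alike, the same change comes to -1.6 kcal/mol in the median and to between -2.9 kcal/mol and -0.7 kcal/mol in eight of ten: this step lies inside that span. The barrier at B3LYP-D3(BJ)/def2-SVP with the class's median added came within 1.3 kcal/mol of the barrier at ωB97M-V/def2-TZVP in eight of ten or more of these steps: allow for as much on a next step of the class. For this step too the sum came within the allowance: 40.3 kcal/mol, 0.1 kcal/mol from its barrier at ωB97M-V/def2-TZVP; with nothing added the two barriers lie 1.5 kcal/mol apart; this step is one of the 49 steps counted.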